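`O=c1o[cH:4][cH:7][cH:5][c:2]1Cl.CC(C)(C)[C:3]#[CH:6]>>CC(C)(C)[C:3]1=[CH:6][C@@:2]2(Cl)C(=O)O[C@@H:4]1[CH:7]=[CH:5]2`

`O=c1o[cH:4][cH:7][cH:5][c:2]1Cl.c1ccc([C:3]#[CH:6])nc1>>O=C1O[C@H:4]2[CH:7]=[CH:5][C@:2]1(Cl)[CH:6]=[C:3]2c1ccccn1`

The two reactions shown share their class: either one, taken from left to right as drawn, is a Diels-Alder reaction of a 2-pyrone with an alkyne.

The same chlorinated pyrone stands on the left-hand side of both reactions: a six-membered ring of five carbon atoms and one oxygen atom, with a carbonyl group beside the ring oxygen and a chlorine atom on the ring carbon beyond it. From the ring oxygen, the remaining ring atoms run C4, C7, C5 and C2, and C2 bears the chlorine. Beside the pyrone stands a terminal alkyne with the triple bond C6-C3, in which C6 carries hydrogen. The right-hand side of each reaction is one bicyclic molecule. Two bonds form in both members, C2-C6 and C4-C3, and no bond between the labelled atoms is gone. C6-C3 drops to a double bond, C2-C5 and C7-C4 each drop to a single bond, and C5-C7 rises to a double bond. The carbonyl carbon and the ring oxygen now make up a bridge between C2 and C4. The one changed group is the substituent on C3: a tert-butyl group in the tert-butyl member, and in the 2-pyridyl member a 2-pyridyl group, joined through the ring carbon beside its nitrogen. On each side of both reactions this group sits directly on C3, an atom whose bonds change; on the right-hand side, C3 is bonded to C4 and C6.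

The structures of reactants and products were optimised once, at B3LYP-D3(BJ)/def2-SVP, and their harmonic frequencies come from that level too; which member has the lower, that is the more negative, reaction energy is said only for differences above 1.0 kcal/mol; the level B3LYP-D3(BJ)/def2-SVP and the gas phase are common to the four reaction energies; for both members the reaction energy is taken between the separate, relaxed molecules of the two sides, right-hand side less left-hand side; the conditions behind a free energy are an ideal gas at 1 atm for each molecule, and 298.15 K; a product that is one molecule has less free motion than the two reactants had, and only the free energy counts that loss of entropy.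

The tert-butyl member has a reaction energy of -36.4 kcal/mol in electronic energy, the 2-pyridyl member one of -40.7 kcal/mol; the difference comes to 4.3 kcal/mol, and the lower value belongs to the 2-pyridyl member.

The reaction energies in free energy are -18.9 kcal/mol (the tert-butyl member) and -23.0 kcal/mol (the 2-pyridyl member): the 2-pyridyl member is lower in reaction energy by 4.1 kcal/mol.

The 2-pyridyl member's reaction energy less the tert-butyl member's equals the energy of an exchange on paper, in which the 2-pyridyl member's reaction runs forwards and the tert-butyl member's backwards.

The tert-butyl member's reaction energy shifts by +17.5 kcal/mol between electronic energy and free energy; the 2-pyridyl member's shifts by +17.7 kcal/mol; the difference between the two changes by 0.2 kcal/mol, from -4.3 kcal/mol to -4.1 kcal/mol.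

From 315 reactions of this class 533 pairs were formed and counted: signs aside, the median is 17.9 kcal/mol for a reaction energy's shift and 0.6 kcal/mol for a difference's change, and 1.9 kcal/mol bounds the change in eight pairs out of ten; of 414 pairs with a lower member in electronic energy, that member is still the lower in free energy in 359, the other one in 2, and the call is too close in 53; that count includes this pair.

For one more pair from the class, estimate the difference in free energy by the one in electronic energy; eight times out of ten the two lie within 1.9 kcal/mol; in 359 of the 414 ranked pairs the lower member stays the same; one reaction energy alone shifts by 17.9 kcal/mol in the median, at least double the 0.6 kcal/mol of a difference; whether the harmonic treatment is right in itself, these counts do not say.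

This pair's own difference changes by 0.2 kcal/mol between the two settings, within the rule's 1.9 kcal/mol; the 2-pyridyl member stays the lower member, in electronic energy and in free energy.

How often such an estimate holds was counted on some computed cases of the class; for further cases it may hold less often.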